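Start with the ring of five atoms in which the bonds change, and keep the whole reaction in front of you: `N#CC[C:4](CC#N)=[S+:6][O-:8].C[C:1]#[C:3]Br>>C[C:1]1=[C:3](Br)[C:4](CC#N)(CC#N)[S:6][O:8]1`. Three of those atoms come from the left-hand partner, `N#CC[C:4](CC#N)=[S+:6][O-:8]`: C4, S6 and O8. C4 carries two cyanomethyl groups and is drawn with a double bond to S6; S6 bears the positive formal charge, and O8, bonded to S6, bears the negative one. The other two ring atoms come from `C[C:1]#[C:3]Br`: C1 carries the methyl group, C3 carries the bromine, and a triple bond joins them. The step drawn here, read from left to right, is a 1,3-dipolar cycloaddition of a sulfine (a thiocarbonyl oxide) to an alkyne.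

Now read the right-hand side of the drawing. Going round the ring you meet C1, C3, C4, S6, O8 and then C1 again. Two bonds form: C4-C3 joins the bromine-bearing carbon to the carbon with the cyanomethyl groups, and O8-C1 joins the oxygen to the methyl-bearing carbon. C4-S6 drops to a single bond. C3-C1, a triple bond on the left, is drawn as a double bond on the right. Both cyanomethyl groups stay on C4, the methyl group stays on C1 and the bromine stays on C3. S6 and O8 carry no formal charge in the drawn product, and every atom of both partners stays in it.

From here on you need the calculation. Its conventions come in two parts: energies are given in electronic energy at B3LYP-D3(BJ)/def2-SVP in the gas phase, unless something else is named, and a barrier is counted from the complex of the two partners. Likewise, by bond order is meant the Wiberg bond order in the IAO basis, by charge the IAO charge.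

Where on the path does the transition state lie? The transition state comes at 34% of the stretch of the path in which the bonds change. Judged by how far the bond changes have come, the transition state is early. How high does it stand? The calculation gives a barrier of 20.0 kcal/mol in electronic energy above the complex of the two partners at B3LYP-D3(BJ)/def2-SVP in the gas phase. Recomputed on the same geometry, the step has a barrier of 27.7 kcal/mol in electronic energy above the complex of the two partners at ωB97M-V/def2-TZVP//B3LYP-D3(BJ)/def2-SVP in the gas phase. The path has a single stage.

Now keep your eye on C4-C3 and O8-C1: 50% into the stretch of the path in which the bonds change, the electronic energy at B3LYP-D3(BJ)/def2-SVP in the gas phase stands at 15.7 kcal/mol above the complex of the two partners; C4-C3 is 2.08 Å long (bond order 0.55), O8-C1 is 2.04 Å long (0.46). Stay with the same two bonds, C4-C3 and O8-C1: 96% into that stretch the energy stands at -37.6 kcal/mol; C4-C3 is 1.61 Å long (bond order 0.95), O8-C1 is 1.43 Å long (0.99). At 96% of that stretch the path is not yet at its end: the energy there lies 22.0 kcal/mol above the minimum at the product end of the path. The calculation closes with a reaction energy in electronic energy between the minima at the two ends of the path at B3LYP-D3(BJ)/def2-SVP in the gas phase that comes to -59.6 kcal/mol. Oxidised sulfur needs a larger basis than def2-SVP. This step's reaction energy is better taken from ωB97M-V/def2-TZVP, which on the same geometries gives -51.9 kcal/mol.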